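`[N-:1]=[N+:6]=[O:3].C[C:4](C)=[CH:7]Oc1ccccc1>>C[C:4]1(C)[N:1]=[N:6][O:3][C@H:7]1Oc1ccccc1`

`[N-:1]=[N+:6]=[O:3].COC(OC)[CH:7]=[C:4](C)C>>COC(OC)[C@H:7]1[O:3][N:6]=[N:1][C:4]1(C)C`

The pair shown is made of two reactions of a single class: from left to right as drawn, a 1,3-dipolar cycloaddition of nitrous oxide to an alkene each time.

The single change between the two structures is the group on C7: a phenoxy group in the phenoxy member, a dimethoxymethyl group in the dimethoxymethyl member. On the left-hand side of each reaction stand two separate molecules: nitrous oxide, an open chain of N1, N6 and O3 with a negative formal charge on N1 and a positive one on N6, and an alkene with a double bond between C4 and C7. On the right-hand side stands one molecule, a ring of five atoms in which C7 is bonded to O3, O3 to N6, N6 to N1, N1 to C4 and C4 to C7; the formal charges of the left-hand side are absent there. In both members, O3-C7 forms and N1-C4 forms. No bond between two atoms is gone: O3-N6 drops to a single bond, and C7-C4 drops to a single bond. The changed group sits directly on C7, an atom whose bonds change, on both sides of each reaction. In the phenoxy member its own oxygen atom is the one bonded to C7; in the dimethoxymethyl member its central carbon, which bears the two methoxy groups, is bonded to C7.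

The four reaction energies are electronic energies, computed at B3LYP-D3(BJ)/def2-SVP; both reaction energies are defined alike: the difference between the separate, relaxed molecules of the two sides, with the left-hand side subtracted; reaction energies are ranked with their signs, the more negative being the lower, and not ranked at 1.0 kcal/mol or less apart; structures are not part of the comparison: reactants and products are the gas-phase ones in both media. In the gas phase the reaction energy of the phenoxy member is -12.1 kcal/mol and that of the dimethoxymethyl member -10.9 kcal/mol: the phenoxy member is lower in reaction energy by 1.2 kcal/mol. Taken in a conductor-like polarizable continuum model of toluene, the reaction energy is -12.9 kcal/mol in the phenoxy member's case and -11.8 kcal/mol in the dimethoxymethyl member's; the phenoxy member's reaction energy is the lower of the two, by 1.1 kcal/mol. The difference, the dimethoxymethyl member's reaction energy less the phenoxy member's, is what a formal exchange would cost or give: the dimethoxymethyl member's reaction forwards together with the phenoxy member's backwards. From the gas phase to the conductor-like model of toluene, -0.8 kcal/mol is the shift of the phenoxy member's reaction energy and -0.9 kcal/mol that of the dimethoxymethyl member's; the difference reads +1.2 kcal/mol in the gas phase and +1.1 kcal/mol in the conductor-like model of toluene and so changes by 0.1 kcal/mol. Within the class (104 counted pairs from 119 reactions), the median shift of a reaction energy is 0.9 kcal/mol in size, the median change of a difference 0.3 kcal/mol; eight in ten differences change by 0.6 kcal/mol or less; a lower member can be named in the gas phase in 76 pairs: in the conductor-like model of toluene the same member is lower in 68, the other in none, and the call is too close in 8; that count includes this pair. If a further pair from the class is to be judged, take the difference as it stands in the gas phase and use that value in the conductor-like model of toluene: eight pairs out of ten stay within 0.6 kcal/mol; of the 76 ranked pairs the ranking survives in 68; for a single reaction energy the median shift is 0.9 kcal/mol, two times the difference's 0.3 kcal/mol or more; what is measured is the change of medium, not the error of the continuum model. This pair: a change of 0.1 kcal/mol in the difference, within the 0.6 kcal/mol that covers eight pairs in ten; in the gas phase as in the conductor-like model of toluene, the lower reaction energy belongs to the phenoxy member.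

How often such an estimate holds was counted on some computed cases of the class; for further cases it may hold less often.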